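What can be read off the drawing before any number is asked for? In `CC(C)(C)n1ncc([c:1]([Cl:8])c1=O)OCc1sc(-c2ccc(cc2)F)nn1.c1cccc([S-:4])c1>>c1ccc(cc1)[S:4][c:1]1c(n(ncc1OCc1sc(-c2ccc(cc2)F)nn1)C(C)(C)C)=O.[Cl-:8]` the reacting carbon C1 bears Cl8, and it has two ring neighbours: the carbonyl carbon and the carbon that carries the ether oxygen. The attacking atom there is S4 of the thiophenolate, with the negative charge drawn on it. C1-S4 forms and C1-Cl8 breaks. The second member is drawn as `[Cl:8][c:1]1c(=O)n(ncc1OCc1sc(-c2ccc(F)cc2)nn1)C(C)(C)C.c1[c:7]([O-:4])cccc1>>c1(ccc(cc1)F)-c1sc(COc2cnn(C(C)(C)C)c([c:1]2[O:4][c:7]2ccccc2)=O)nn1.[Cl-:8]`. The substrate is the same, and the one change is the attacking atom: O4 of the phenoxide stands where S4 stood, each on a phenyl ring, and C1-O4 forms. Each step is an attack of an anion at an aromatic carbon that bears a halogen.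

What could such a change do? The forecaster reasoned that the two substitutions should have similar driving forces. It reasoned that the intrinsic barrier would then separate them. The forecaster pictured sulfur as large and polarizable, with a charge that would reach the electrophilic carbon at long range. Sulfur should also need little reorganization, and its diffuse lone pairs should suffer less repulsion from the neighbouring oxygen atoms. Phenoxide would have to give up the delocalization of its charge on attack, and its compact oxygen should repel those atoms more. The forecaster also expected phenoxide to bind more tightly before attack, and that deeper minimum would add to its barrier. The forecaster concluded that the thiophenolate would have the lower barrier by a stated margin.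

The measure is gas-phase electronic energy, from the partners' complex. Behind energies and geometries stands OrbMol v2 (a neural network potential). The blind forecast that the thiophenolate member would have the lower barrier holds: the barrier for the thiophenolate member, 18.1 kcal/mol, is lower than that for the phenoxide member, 23.5 kcal/mol. On the width of the gap, the blind guess of 3.0 kcal/mol for the gap by which the thiophenolate member would lie below the other, turned out 2.4 kcal/mol too small. What does the change of attacking atom do to the barrier? The barrier of the thiophenolate member lies 5.4 kcal/mol below that of the phenoxide member. A single arrangement and conformer of the partners was followed, and a lower one may exist.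

A sceptic then wants to see each transition state. How far from C1 does each attacking atom stand? The optimised structures show C1-S4 at 2.16 Å at the transition state of the thiophenolate member and a C1-O4 distance of 1.80 Å at the transition state of the phenoxide member. The two distances belong to different atom pairs, one with S4 and one with O4. Then the leaving group: what length does C1-Cl8 have at each saddle point? C1-Cl8 at the transition state of the thiophenolate member, 1.81 Å, is longer than that bond at the transition state of the phenoxide member, 1.77 Å. And what is the overall energy of each substitution? The reaction energy from start to end of the path, with the products still together as one complex for the phenoxide member, -14.6 kcal/mol, and that for the thiophenolate member, -15.5 kcal/mol, are about the same. The potential was built to copy ωB97M-V with def2-TZVPD. The energy of the saddle point was lowered by three tenths of a kcal/mol, a correction fitted to DFT on steps of this kind.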